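Look at the furan ring in `CO[c:3]1[cH:8][cH:2][cH:9]o1` and find the two carbons on either side of the ring oxygen. C3 carries the methoxy group, and C9 carries only a hydrogen. Now look at the partner, `N#C/[CH:5]=[CH:4]/Cl`. C5 carries the cyano group, C4 carries the chlorine, and each of the two also holds one hydrogen. Those four atoms are the ones that get joined.

How are they joined? Here is the whole reaction for this member: `CO[c:3]1o[cH:9][cH:2][cH:8]1.N#C/[CH:5]=[CH:4]/Cl>>CO[C@@:3]12O[C@@H:9]([CH:2]=[CH:8]1)[C@H:4](Cl)[C@H:5]2C#N`. Two bonds form, C3-C5 and C9-C4, in the same step. The reacting atoms make a ring of six, running C3, C5, C4, C9, C2, C8. Inside that ring, C5-C4 drops to a single bond, C3-C8 drops to a single bond, C2-C9 drops to a single bond, and C8-C2 rises to a double bond. In the product the ring oxygen bridges C3 and C9.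

What changes from member to member? All five have the same partner and the same bonds on the move. Only the group on C3 differs, and C3 is itself one end of a new bond, so the varied group stands directly on a reacting atom. You can sort the five by the atom that ties the group to C3. In the methoxy member that atom is an oxygen. In the phenyl member, `c1ccc(-[c:3]2[cH:8][cH:2][cH:9]o2)cc1`, and the ethyl member, `CC[c:3]1[cH:8][cH:2][cH:9]o1`, it is a carbon, part of a ring in one and of a chain in the other. In the chloro member, `Cl[c:3]1[cH:8][cH:2][cH:9]o1`, and the bromo member, `Br[c:3]1[cH:8][cH:2][cH:9]o1`, it is the halogen itself. Whichever group it is, C3 ends up in the product with four bonds: to the ring oxygen, to C8, to C5 and to that group.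

Which one would you bet on, looking at the drawings alone? A forecaster who saw only these structures made a full ranking. The forecaster reasoned that the partner would be electron poor and that the barrier should fall as the furan grew richer in electrons. The forecaster expected that the methoxy member would have the lowest barrier, with a strong donor in a small group. The ethyl member was expected to come next, as a weak donor of moderate size. The forecaster judged that both halogens would withdraw electrons and make the ring a poorer diene. It reasoned that the less electronegative bromine would leave the bromo member below the chloro member. The forecaster expected that the phenyl member would stand highest, because its conjugation with the furan would be lost once C3 turned tetrahedral and its size should press on the cyano group.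

What does the calculation give? The level is ωB97M-V/def2-TZVP//B3LYP-D3(BJ)/def2-SVP in the gas phase and the energies are given in electronic energy, unless something else is named; a barrier is counted from the separated molecules. The members are compared by their endo transition states, and the exo ones are left out. For the five barriers, the blind forecast that the barriers would rise in the order the methoxy member, the ethyl member, the bromo member, the chloro member and the phenyl member does not hold: in rising order of the barrier in electronic energy above the separated molecules at ωB97M-V/def2-TZVP//B3LYP-D3(BJ)/def2-SVP in the gas phase: the methoxy member, 16.4 kcal/mol; the ethyl member, 18.0 kcal/mol, and the phenyl member, 18.3 kcal/mol, about the same; the chloro member, 20.0 kcal/mol, and the bromo member, 20.1 kcal/mol, about the same. Keep the size of the gap in mind: the series spans a range of 3.7 kcal/mol between the lowest and the highest value of the barrier in electronic energy above the separated molecules at ωB97M-V/def2-TZVP//B3LYP-D3(BJ)/def2-SVP in the gas phase in the series. Beside it stands a range of 4.6 kcal/mol between the lowest and the highest value of the barrier in electronic energy above the separated molecules at B3LYP-D3(BJ)/def2-SVP in the gas phase in the series.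

What changes along with the barrier? Start with the energy of the whole reaction. In rising order of the reaction energy in electronic energy between the separate, relaxed molecules of the two sides at ωB97M-V/def2-TZVP//B3LYP-D3(BJ)/def2-SVP in the gas phase: the methoxy member, -18.3 kcal/mol; the ethyl member, -16.5 kcal/mol, and the chloro member, -16.4 kcal/mol, and the bromo member, -16.3 kcal/mol, about the same; the phenyl member, -13.5 kcal/mol. Does the reaction energy go along with the barrier here?

Among the five members, in four of the six pairs that differ in both, the lower barrier in electronic energy above the separated molecules at ωB97M-V/def2-TZVP//B3LYP-D3(BJ)/def2-SVP in the gas phase goes with the lower reaction energy between the separate, relaxed molecules of the two sides, in the other two with the higher: the two do not go one way together; in two further pairs the barrier differs though the reaction energy does not.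

Next, the transition states. Bond orders are Wiberg bond orders in the IAO basis and charges are IAO charges, at B3LYP-D3(BJ)/def2-SVP. Take the C3-C5 distance, the contact at the carbon that carries the varied group. In rising order of the length of C3-C5 at the transition state: the bromo member, 2.27 Å, and the chloro member, 2.27 Å, about the same; the ethyl member, 2.34 Å; the phenyl member, 2.39 Å; the methoxy member, 2.50 Å. Does this distance go along with the barrier?

Among the five members, in every pair that differs in both, the lower barrier in electronic energy above the separated molecules at ωB97M-V/def2-TZVP//B3LYP-D3(BJ)/def2-SVP in the gas phase goes with the longer C3-C5 distance at the transition state.

Now put the two new bonds side by side, one member at a time. C3-C5 at the transition state of the methoxy member, 2.50 Å, is longer than C9-C4, 1.92 Å. Turn to the ethyl member, and C3-C5 at the transition state of the ethyl member, 2.34 Å, is longer than C9-C4, 1.95 Å. C9-C4 at the transition state of the phenyl member, 1.91 Å, is shorter than C3-C5, 2.39 Å. For the two halogens, C9-C4 at the transition state of the chloro member, 1.99 Å, is shorter than C3-C5, 2.27 Å, and C9-C4 at the transition state of the bromo member, 1.99 Å, is shorter than C3-C5, 2.27 Å. How would you place these structures on the path as a whole? The transition state is central in all five members.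

Last come the charges. At C5, the carbon with the cyano group, the calculation finds C5 with a charge of -0.30 e at the transition state of the methoxy member and C5 with a charge of -0.23 e at the transition state of the bromo member. At C3 itself, in rising order of the charge on C3 at the transition state: the bromo member, 0.12 e; the chloro member, 0.17 e; the phenyl member, 0.22 e, and the ethyl member, 0.23 e, about the same; the methoxy member, 0.41 e. Does the charge on C3 go along with the barrier?

Among the five members, in every pair that differs in both, the lower barrier in electronic energy above the separated molecules at ωB97M-V/def2-TZVP//B3LYP-D3(BJ)/def2-SVP in the gas phase goes with the more positive charge on C3 at the transition state.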